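`FC(F)(F)[C:2]#[N+:4][O-:1].O=[N+]([O-])/[CH:3]=[CH:9]/C1CC1`

Student: When somebody quotes the barrier of this cycloaddition, which number do they mean?

Tutor: Begin with the ring in which the bonds change. At the transition state the reacting atoms O1, N4, C2, C3 and C9 form a ring of five atoms. Three of them come from `FC(F)(F)[C:2]#[N+:4][O-:1]`, where C2 carries the trifluoromethyl group and O1 bears the negative formal charge. The other two come from `O=[N+]([O-])/[CH:3]=[CH:9]/C1CC1`, where C3 carries the nitro group and C9 the cyclopropyl ring. C2-C3 forms and O1-C9 forms. C2-N4 drops to a double bond, and C3-C9 drops to a single bond. What comes out is `O=[N+]([O-])[C@@H:3]1[C:2](C(F)(F)F)=[N:4][O:1][C@H:9]1C1CC1`.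

All of that can be read off the drawings. What the drawings leave open are questions of energy. How high does the saddle point lie? From where is that height counted? How does the number respond when the same geometries are evaluated with another method?

A convention has to come before any number: unless something else is named, an energy here is an electronic energy at ωB97M-V/def2-TZVP on geometries from B3LYP-D3(BJ)/def2-SVP in the gas phase, and a barrier is counted from the separated molecules. Under that convention the calculation gives a 12.4 kcal/mol barrier in electronic energy above the separated molecules at ωB97M-V/def2-TZVP//B3LYP-D3(BJ)/def2-SVP in the gas phase.

Now the starting point of the count. Two partners that meet can settle into a complex ahead of the saddle point, and this complex is a zero of its own. Counted from there, the same saddle point shows an 18.4 kcal/mol barrier in electronic energy above the complex of the two partners at ωB97M-V/def2-TZVP//B3LYP-D3(BJ)/def2-SVP in the gas phase. Both figures describe one and the same structure, so a quoted barrier needs its zero named beside it.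

How far apart do the two zeros lie at the method that produced the geometries? In that description, counted from the complex of the two partners the barrier in electronic energy at B3LYP-D3(BJ)/def2-SVP in the gas phase is 8.7 kcal/mol higher than counted from the separated molecules. The depth of the complex is no sharp number here: in a double-zeta basis close partners borrow each other's basis functions, and that lowers both the complex and the transition state by a few kcal/mol against the separated molecules.

Next the level of theory, with the zero back at the separated molecules. Nothing in the structures is changed; only the energy is evaluated anew, and on the geometries optimised at B3LYP-D3(BJ)/def2-SVP, the saddle point's and those of the minima on both sides, the barrier in electronic energy above the separated molecules in the gas phase comes to 7.3 kcal/mol at B3LYP-D3(BJ)/def2-SVP, 13.4 kcal/mol at B3LYP/6-31G(d), 7.8 kcal/mol at PBE0-D3(BJ)/def2-SVP, 11.0 kcal/mol at ωB97X-D/def2-SVP and 12.4 kcal/mol at ωB97M-V/def2-TZVP. Each of the other levels can then be set against the geometry's own. For the hybrid without the dispersion term, going from B3LYP-D3(BJ)/def2-SVP to B3LYP/6-31G(d)//B3LYP-D3(BJ)/def2-SVP, in electronic energy in the gas phase, raises the barrier, counted from the separated molecules, by 6.2 kcal/mol. For the next functional, going from B3LYP-D3(BJ)/def2-SVP to PBE0-D3(BJ)/def2-SVP//B3LYP-D3(BJ)/def2-SVP, in electronic energy in the gas phase, moves the barrier, counted from the separated molecules, by 0.5 kcal/mol, which counts as about the same. For the range-separated one in the same basis, going from B3LYP-D3(BJ)/def2-SVP to ωB97X-D/def2-SVP//B3LYP-D3(BJ)/def2-SVP, in electronic energy in the gas phase, raises the barrier, counted from the separated molecules, by 3.8 kcal/mol.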